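`[CH3:8][OH:4].CC(C)(c1ccccn1)[CH:1]=[O:2]>>[CH2:8]=[O:4].CC(C)(c1ccccn1)[CH2:1][OH:2]`

`[CH3:8][OH:4].CC(C)(c1cccc(Cl)c1)[CH:1]=[O:2]>>[CH2:8]=[O:4].CC(C)(c1cccc(Cl)c1)[CH2:1][OH:2]`

Each of the two reactions drawn here, read from left to right, is an uncatalysed transfer of two hydrogens from an alcohol to a carbonyl group.

The single change between the two structures is the aromatic ring on the aldehyde's quaternary carbon: a pyridine ring joined through the carbon beside its nitrogen in the 2-pyridyl member, a benzene ring with a chlorine meta to the point of attachment in the 3-chlorophenyl member. Everything else is drawn alike. In both, one molecule is methanol, `[CH3:8][OH:4]`, with C8 as its carbon, O4 as its oxygen, H8 on C8 and H4 on O4. The other is an aldehyde, C1 double-bonded to O2, and C1 carries a quaternary carbon bearing two methyl groups and the ring. That places the changed group on the carbon next to C1, a reacting atom; the quaternary carbon and the ring atoms keep all their bonds. H8 leaves C8 for C1: H8-C8 breaks and H8-C1 forms. H4 leaves O4 for O2: O4-H4 breaks and H4-O2 forms. C8-O4 rises to a double bond and C1-O2 drops to a single bond. The products are formaldehyde, `C=O`, and a primary alcohol: `CC(C)(CO)c1ccccn1` for the 2-pyridyl member, `CC(C)(CO)c1cccc(Cl)c1` for the 3-chlorophenyl member.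

A gap is called only where it is larger than 1.0 kcal/mol; one set of geometries, from B3LYP-D3(BJ)/def2-SVP, serves both levels; the numbers compared are electronic energies in the gas phase; both members' barriers are counted from the separated molecules. At M06-2X/def2-TZVP the calculation gives 27.4 kcal/mol for the 2-pyridyl member and 28.9 kcal/mol for the 3-chlorophenyl member, a gap of 1.5 kcal/mol with the 2-pyridyl member as the lower. At ωB97M-V/def2-TZVP, the 2-pyridyl member has a barrier of 28.7 kcal/mol and the 3-chlorophenyl member one of 30.5 kcal/mol, a gap of 1.8 kcal/mol with the 2-pyridyl member as the lower. With the change of level the 2-pyridyl member's barrier moves by +1.3 kcal/mol and the 3-chlorophenyl member's by +1.6 kcal/mol; taken as the 3-chlorophenyl member's barrier less the 2-pyridyl member's, the gap is +1.5 kcal/mol at M06-2X/def2-TZVP and +1.8 kcal/mol at ωB97M-V/def2-TZVP, a move of 0.3 kcal/mol. Over 250 counted pairs, made of 226 reactions of this class, by size, the median move is 1.3 kcal/mol for a barrier and 0.2 kcal/mol for a gap, and eight gaps of ten move by 0.3 kcal/mol or less; the order that is called at M06-2X/def2-TZVP, in 124 pairs, stands at ωB97M-V/def2-TZVP in 112, is turned round in none and is too close to call in 12; this pair is among those counted. Turning to a further pair of the class, the gap at M06-2X/def2-TZVP carries over to ωB97M-V/def2-TZVP as it is, within 0.3 kcal/mol in eight cases of ten; the barriers themselves move at least twice as far: 1.3 kcal/mol in the median against 0.2 kcal/mol; what is counted is what the change of level does to a pair's gap, not the error of either level. Worked on this pair: a move of 0.3 kcal/mol, within the allowance of 0.3 kcal/mol; and the order stands: the lower barrier is the 2-pyridyl member's at M06-2X/def2-TZVP and at ωB97M-V/def2-TZVP.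

How often such an estimate holds was counted on some computed cases of the class; for further cases it may hold less often.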